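`Br/[CH:6]=[CH:5]/[CH:8]=[CH2:9].O=C1C=C(Br)C(=O)[CH:1]=[CH:4]1`

Let us put on the board the ring in which the bonds change, six atoms running C9, C8, C5, C6, C4 and C1, and the reaction that holds them: `Br/[CH:6]=[CH:5]/[CH:8]=[CH2:9].O=C1C=C(Br)C(=O)[CH:1]=[CH:4]1>>O=C1C=C(Br)C(=O)[C@H:1]2[CH2:9][CH:8]=[CH:5][C@@H:6](Br)[C@@H:4]12`. As drawn, from left to right, this step is a Diels-Alder reaction.

We read the drawing together. C6 carries a bromine at one end of the open chain of four carbons. C1 and C4 each stand next to a carbonyl carbon, and the ring that holds them carries a bromine of its own. Two bonds form, C9-C1 and C6-C4. C8-C5 rises to a double bond. C9-C8 drops to a single bond, C5-C6 drops to a single bond, and C1-C4 drops to a single bond. The transition state is endo, with the rest of the dienophile's ring, the ring that holds C1 and C4, pointing towards the two inner carbons of the diene, C8 and C5.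

We now have one saddle point in front of us, and some questions. How high is it, and above what? How does the number move when the method changes? What does a continuum medium do to it? And where does the step end?

We settle a convention at the start: what follows is electronic energy at ωB97M-V/def2-TZVP on geometries from B3LYP-D3(BJ)/def2-SVP in the gas phase wherever nothing else is named, with each barrier counted from the separated molecules. On that convention the step has a barrier of 13.6 kcal/mol in electronic energy above the separated molecules at ωB97M-V/def2-TZVP//B3LYP-D3(BJ)/def2-SVP in the gas phase.

Next we line the other methods up beside it: keeping the structures of the saddle point and of the minima on both sides as B3LYP-D3(BJ)/def2-SVP gave them, the barrier in electronic energy above the separated molecules in the gas phase is 6.5 kcal/mol at B3LYP-D3(BJ)/def2-SVP, 9.8 kcal/mol at M06-2X/6-31G(d), 7.5 kcal/mol at PBE0-D3(BJ)/def2-TZVP, 15.6 kcal/mol at ωB97X-D/def2-TZVP and 13.6 kcal/mol at ωB97M-V/def2-TZVP. We write two of those entries as differences. With B3LYP-D3(BJ)/def2-SVP as the reference, M06-2X/6-31G(d)//B3LYP-D3(BJ)/def2-SVP gives a barrier, counted from the separated molecules, that is 3.3 kcal/mol higher, in electronic energy in the gas phase. On the next line of the board, with B3LYP-D3(BJ)/def2-SVP as the reference, ωB97X-D/def2-TZVP//B3LYP-D3(BJ)/def2-SVP gives a barrier, counted from the separated molecules, that is 9.1 kcal/mol higher, in electronic energy in the gas phase.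

Then we bring in the continuum media, two models for each of two solvents. The barrier, counted from the separated molecules, falls by 2.0 kcal/mol on the way from the gas phase into a conductor-like polarizable continuum model of acetonitrile, at B3LYP-D3(BJ)/def2-SVP, in electronic energy. Beside it, the barrier, counted from the separated molecules, falls by 1.3 kcal/mol on the way from the gas phase into the SMD (solvation model based on density) continuum model of acetonitrile, at B3LYP-D3(BJ)/def2-SVP, in electronic energy. Turning to the other solvent, the barrier, counted from the separated molecules, moves by 1.0 kcal/mol, which counts as about the same, on the way from the gas phase into a conductor-like polarizable continuum model of toluene, at B3LYP-D3(BJ)/def2-SVP, in electronic energy. With its second model, the barrier, counted from the separated molecules, moves by 0.3 kcal/mol, which counts as about the same, on the way from the gas phase into the SMD (solvation model based on density) continuum model of toluene, at B3LYP-D3(BJ)/def2-SVP, in electronic energy.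

Our remaining question is where the step leads. The path ends in the product `O=C1C=C(Br)C(=O)[C@H]2CC=C[C@@H](Br)[C@@H]12`. The path carries a reaction energy of -41.8 kcal/mol in electronic energy between the minima at the two ends of the path at ωB97M-V/def2-TZVP//B3LYP-D3(BJ)/def2-SVP in the gas phase. The same path has a reaction energy of -38.1 kcal/mol in electronic energy between the minima at the two ends of the path at B3LYP-D3(BJ)/def2-SVP in the gas phase.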